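Which number is "the barrier" of a step, when one saddle point gets quoted with several values?

Start with the bonds that change in `COC(=O)[C:7](C)=[N+:6]=[N-:4].C1CC[C:8](=[S:2])C1>>COC(=O)[C@@:7]1(C)[N:6]=[N:4][C:8]2(CCCC2)[S:2]1`. C7-S2 forms. N4-C8 forms. C7-N6 drops to a single bond, and S2-C8 drops to a single bond. C7 carries the methyl group and the ester group, C8 belongs to the five-membered carbon ring, and the new ring holds C7, N6, N4, C8 and S2. The step drawn here, read from left to right, is a 1,3-dipolar cycloaddition of a diazo compound to a thiocarbonyl group.

Two questions stand open now. How high is the climb from the two separate molecules to the saddle point? And how far does that figure move when the kind of energy or the level of theory is changed?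

Unless something else is named, barriers are counted from the separated molecules and given in electronic energy, in the gas phase, at ωB97M-V/def2-TZVP//B3LYP-D3(BJ)/def2-SVP. On that footing the calculation gives a barrier of 8.1 kcal/mol above the separated molecules, in electronic energy at ωB97M-V/def2-TZVP//B3LYP-D3(BJ)/def2-SVP in the gas phase.

Take the kinds of energy one at a time, keeping the same saddle point and the same two molecules throughout. Zero-point energy comes in next, and the step shows a barrier of 9.3 kcal/mol above the separated molecules, in electronic energy with zero-point energy at ωB97M-V/def2-TZVP//B3LYP-D3(BJ)/def2-SVP in the gas phase. Enthalpy gives a barrier of 8.8 kcal/mol above the separated molecules, in enthalpy at ωB97M-V/def2-TZVP//B3LYP-D3(BJ)/def2-SVP in the gas phase. Free energy brings a barrier of 22.7 kcal/mol above the separated molecules, in free energy (harmonic, 1 atm) at ωB97M-V/def2-TZVP//B3LYP-D3(BJ)/def2-SVP in the gas phase. With the low modes treated apart, the step has a barrier of 23.2 kcal/mol above the separated molecules, in free energy (low modes after Grimme, 1 atm) at ωB97M-V/def2-TZVP//B3LYP-D3(BJ)/def2-SVP in the gas phase.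

The standard state of a free energy is the fixed concentration, or pressure, at which every dissolved species is taken to stand. With that reference changed, the harmonic treatment gives a barrier of 20.9 kcal/mol above the separated molecules, in free energy (harmonic, 1 M) at ωB97M-V/def2-TZVP//B3LYP-D3(BJ)/def2-SVP in the gas phase. The low-mode treatment on that reference gives a barrier of 21.3 kcal/mol above the separated molecules, in free energy (low modes after Grimme, 1 M) at ωB97M-V/def2-TZVP//B3LYP-D3(BJ)/def2-SVP in the gas phase.

Now hold the geometries and change only the level of theory. Keeping the structures of the saddle point and of the minima on both sides as B3LYP-D3(BJ)/def2-SVP gave them, the barrier in electronic energy above the separated molecules in the gas phase is 4.0 kcal/mol at B3LYP-D3(BJ)/def2-SVP, 14.5 kcal/mol at B3LYP/6-31G(d), 6.7 kcal/mol at M06-2X/6-31G(d), 12.3 kcal/mol at ωB97X-D/def2-TZVP and 8.1 kcal/mol at ωB97M-V/def2-TZVP. Measured from the level of the geometries themselves, in electronic energy in the gas phase, the change from B3LYP-D3(BJ)/def2-SVP to B3LYP/6-31G(d)//B3LYP-D3(BJ)/def2-SVP raises the barrier, counted from the separated molecules, by 10.5 kcal/mol. Next, in electronic energy in the gas phase, the change from B3LYP-D3(BJ)/def2-SVP to M06-2X/6-31G(d)//B3LYP-D3(BJ)/def2-SVP raises the barrier, counted from the separated molecules, by 2.7 kcal/mol. Then, in electronic energy in the gas phase, the change from B3LYP-D3(BJ)/def2-SVP to ωB97X-D/def2-TZVP//B3LYP-D3(BJ)/def2-SVP raises the barrier, counted from the separated molecules, by 8.3 kcal/mol.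

Where does the step lead? The path shows a reaction energy that comes to -14.5 kcal/mol between the minima at the two ends of the path, in electronic energy at B3LYP-D3(BJ)/def2-SVP in the gas phase. The step shows a reaction energy that comes to -23.5 kcal/mol between the minima at the two ends of the path, in electronic energy at ωB97M-V/def2-TZVP//B3LYP-D3(BJ)/def2-SVP in the gas phase.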